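Start with the reactant as you see it drawn, `CC(=O)O[C@@:5]1(C)[CH:8]=[CH:2][C:9]1=O`, a four-membered ring. C5 carries a methyl group and an acetoxy group. Next to it sits C9, the carbonyl carbon, and C8 and C2 share the ring's carbon-carbon double bond. Now the whole change, as drawn: `CC(=O)O[C@@:5]1(C)[CH:8]=[CH:2][C:9]1=O>>CC(=O)O/[C:5](C)=[CH:8]\[CH:2]=[C:9]=O`. As drawn, from left to right, this step is an electrocyclic ring opening of a cyclobutenone to a vinylketene.

What has to happen? One bond breaks, C9-C5. Read the product and you see the rest of the bookkeeping: C8-C5 gains double-bond character, C2-C8 drops to a single bond, and C9-C2 rises to a double bond. So you have three open questions. How far has C9-C5 stretched at the transition state? Have the neighbouring bonds kept pace with it? And does charge gather at either end of the breaking bond?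

Charges are IAO charges and bond orders are Wiberg bond orders in the IAO basis, at B3LYP-D3(BJ)/def2-SVP. Take the length. The ring starts with C9-C5 measuring 1.57 Å at the reactant end of the path and reaches C9-C5 measuring 2.15 Å at the transition state. That same structure has a C9-C5 bond order of 0.38, and C9-C5 has covered 61% of the way to its product bond order. And the neighbouring bonds? The optimised saddle point has a C9-C2 bond order of 1.35, a C8-C5 bond order of 1.32 and a C2-C8 bond order of 1.42. Where does that put you between reactant and product? This is a late transition state, and the path has a single stage.

Now the charges on the two atoms that part company. The ring begins with C9 with a charge of 0.37 e at the reactant end of the path and C5 with a charge of 0.17 e. Then come C9 with a charge of 0.40 e at the transition state and C5 with a charge of 0.11 e.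

How high is the climb? The setting, unless another is named: electronic energy, ωB97M-V/def2-TZVP//B3LYP-D3(BJ)/def2-SVP, the gas phase; a barrier is measured from the minimum at the reactant end of the path. The calculation gives a barrier of 36.0 kcal/mol at ωB97M-V/def2-TZVP//B3LYP-D3(BJ)/def2-SVP in the gas phase, in electronic energy, above the minimum at the reactant end of the path. And where does the step end? You arrive at the open chain with a -4.3 kcal/mol reaction energy at ωB97M-V/def2-TZVP//B3LYP-D3(BJ)/def2-SVP in the gas phase, in electronic energy, between the minima at the two ends of the path.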